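Bonds to track in `CC(=O)c1ccc([C:7]2=[C:4](C)[CH2:8][C:1](=[O:5])[CH2:2]2)cc1>>CC(=O)c1ccc([C:7]([C:4](C)=[CH2:8])=[CH2:2])cc1.[C-:1]#[O+:5]`: C8-C1 and C2-C1 have to break, and no bond has to be made between atoms that are unbonded in the reactant, so everything else is a change of bond order.

As drawn, from left to right, this step is a cheletropic loss of carbon monoxide from a cyclic ketone to a diene.

The reactant is a single molecule built on a benzene ring with two substituents para to each other. One is an acetyl group, which is drawn the same on both sides of the arrow. The other is a ring of five carbons, attached to the benzene ring through C7. Going round that five-membered ring: C7 is double-bonded to C4, C4 is bonded to the methylene carbon C8, C8 to the carbonyl carbon C1, C1 to the methylene carbon C2, and C2 back to C7. C1 carries the ketone oxygen O5 and sits between the two methylene carbons. C4 carries a methyl group and C7 carries the aryl group, so neither end of the ring's double bond has a hydrogen.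

C8-C1 and C2-C1 are the two carbon-carbon bonds that C1 has, and with both gone C1 and O5 form a separate molecule, carbon monoxide, with a formal minus on C1 and a formal plus on O5. C1-O5, a double bond in the ketone, is a triple bond there. The other product is an open-chain diene: C8-C4 rises to a double bond, C7-C2 rises to a double bond, and C4-C7 drops to a single bond, so C8 and C2 are now terminal methylene ends.

B3LYP-D3(BJ)/def2-SVP for energies, geometries and harmonic frequencies alike, an ideal gas at 298.15 K and 1 atm; in this class one molecule passes through the saddle point, and barriers count from the reactant at its lowest located minimum. Added here are the changes in zero-point energy and thermal enthalpy and the entropy term, which is minus the temperature times the change in entropy. A correction of -2.9 kcal/mol leads from 56.1 kcal/mol in electronic energy to 53.2 kcal/mol in free energy. By itself the entropy term is -0.8 kcal/mol: on one molecule's way to the saddle point, translation and nearly all rotation stay as they were. Over 383 counted reactions of the class: a median of -3.0 kcal/mol, -3.6 kcal/mol to -2.4 kcal/mol for four in five; here it lies inside that range. Among these reactions a correction of -3.0 kcal/mol brought the electronic barrier to the one in free energy, within a margin of 0.6 kcal/mol, in at least four cases in five. What the median correction gives here, 53.1 kcal/mol, misses the computed 53.2 kcal/mol by 0.1 kcal/mol: inside the margin.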